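Read the drawing before any number: `c1csc([C:8]#[N+:1][O-:3])c1.C/[CH:5]=[CH:7]/CO>>C[C@H:5]1[O:3][N:1]=[C:8](c2cccs2)[C@@H:7]1CO`. On the left, C8 carries a thiophene ring and is joined through N1 to O3. In the alkene, C5 carries a methyl group and C7 carries a hydroxymethyl group, and each of these two carbons also holds one hydrogen. On the right, C8-C7 and O3-C5 are new bonds, N1-C8 drops from a triple to a double bond, and C7-C5 drops to a single bond. O3, N1, C8, C7 and C5 now stand in a ring of five atoms. The step drawn here, read from left to right, is a 1,3-dipolar cycloaddition of a nitrile oxide to an alkene.

A sceptic has to ask what a single barrier for this step rests on. The saddle point and the minima on both sides were optimised at B3LYP-D3(BJ)/def2-SVP, and every other level here is a single point on those structures. How high is the barrier at that level? How far does the number differ at each of the others? And how far does the reaction energy differ? The setting, unless another is named: electronic energy, B3LYP-D3(BJ)/def2-SVP, the gas phase, with a barrier measured from the separated molecules.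

What does a change of basis set alone do to the barrier? From B3LYP-D3(BJ)/def2-SVP to B3LYP-D3(BJ)/def2-TZVP//B3LYP-D3(BJ)/def2-SVP the barrier, counted from the separated molecules, rises by 1.3 kcal/mol; both barriers are in electronic energy in the gas phase. What does a change of functional on the same basis set do? From B3LYP-D3(BJ)/def2-SVP to PBE0-D3(BJ)/def2-SVP//B3LYP-D3(BJ)/def2-SVP the barrier, counted from the separated molecules, moves by 0.7 kcal/mol: the two values count as about the same; both barriers are in electronic energy in the gas phase. That leaves three levels that differ from the geometry's own in both functional and basis set. Two of them share a basis set. From B3LYP-D3(BJ)/def2-SVP to M06-2X/6-311+G(d,p)//B3LYP-D3(BJ)/def2-SVP the barrier, counted from the separated molecules, rises by 4.2 kcal/mol; both barriers are in electronic energy in the gas phase. From B3LYP-D3(BJ)/def2-SVP to ωB97X-D/6-311+G(d,p)//B3LYP-D3(BJ)/def2-SVP the barrier, counted from the separated molecules, rises by 3.4 kcal/mol; both barriers are in electronic energy in the gas phase. The third brings back the basis set of the first check. From B3LYP-D3(BJ)/def2-SVP to ωB97M-V/def2-TZVP//B3LYP-D3(BJ)/def2-SVP the barrier, counted from the separated molecules, rises by 3.5 kcal/mol; both barriers are in electronic energy in the gas phase.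

And the heights themselves, in the same order? The calculation starts from a barrier of 9.2 kcal/mol at B3LYP-D3(BJ)/def2-SVP in the gas phase, in electronic energy, above the separated molecules. With the change of basis set the figure is a barrier of 10.5 kcal/mol at B3LYP-D3(BJ)/def2-TZVP//B3LYP-D3(BJ)/def2-SVP in the gas phase, in electronic energy, above the separated molecules. With the change of functional it is a barrier of 9.9 kcal/mol at PBE0-D3(BJ)/def2-SVP//B3LYP-D3(BJ)/def2-SVP in the gas phase, in electronic energy, above the separated molecules. The pair that shares a basis set has a barrier of 13.4 kcal/mol at M06-2X/6-311+G(d,p)//B3LYP-D3(BJ)/def2-SVP in the gas phase, in electronic energy, above the separated molecules and a barrier of 12.6 kcal/mol at ωB97X-D/6-311+G(d,p)//B3LYP-D3(BJ)/def2-SVP in the gas phase, in electronic energy, above the separated molecules. The third of that group has a barrier of 12.7 kcal/mol at ωB97M-V/def2-TZVP//B3LYP-D3(BJ)/def2-SVP in the gas phase, in electronic energy, above the separated molecules.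

Now the reaction energies, in the same order. How far does the energy of the step itself depend on the level? For the step read from left to right, the calculation has a reaction energy of -45.6 kcal/mol at B3LYP-D3(BJ)/def2-SVP in the gas phase, in electronic energy, between the separate, relaxed molecules of the two sides. Next stand a reaction energy of -40.9 kcal/mol at B3LYP-D3(BJ)/def2-TZVP//B3LYP-D3(BJ)/def2-SVP in the gas phase, in electronic energy, between the separate, relaxed molecules of the two sides and a reaction energy of -52.0 kcal/mol at PBE0-D3(BJ)/def2-SVP//B3LYP-D3(BJ)/def2-SVP in the gas phase, in electronic energy, between the separate, relaxed molecules of the two sides. Then come a reaction energy of -51.3 kcal/mol at M06-2X/6-311+G(d,p)//B3LYP-D3(BJ)/def2-SVP in the gas phase, in electronic energy, between the separate, relaxed molecules of the two sides and a reaction energy of -49.5 kcal/mol at ωB97X-D/6-311+G(d,p)//B3LYP-D3(BJ)/def2-SVP in the gas phase, in electronic energy, between the separate, relaxed molecules of the two sides. The remaining value is a reaction energy of -52.5 kcal/mol at ωB97M-V/def2-TZVP//B3LYP-D3(BJ)/def2-SVP in the gas phase, in electronic energy, between the separate, relaxed molecules of the two sides.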